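What sits on the reacting atoms? In `C[C:5]#[N+:9][CH2-:8]` a methyl group stands on C5, and C8 is a methylene end with the formal negative charge, bonded to N9, which carries the formal positive charge. In `C[C:3]#[C:1]c1ccc(Br)cc1` a methyl group stands on C3, and the 4-bromophenyl ring stands directly on C1.

What do the two partners make? Every member follows one drawn reaction, written here for the 4-bromophenyl case: `C[C:5]#[N+:9][CH2-:8].C[C:3]#[C:1]c1ccc(Br)cc1>>C[C:5]1=[N:9][CH2:8][C:3](C)=[C:1]1c1ccc(Br)cc1`. Two bonds form, C5-C1 and C8-C3, and the alkyne bond C1-C3 and the bond C5-N9, both triple bonds as drawn, appear as double bonds in the product. The product `CC1=NCC(C)=C1c1ccc(Br)cc1` holds a five-membered ring with one nitrogen atom in it, and the methyl groups stay where they were.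

What changes from member to member? The partner with C5, N9 and C8 stays the same throughout, and the methyl end of the alkyne stays the same too. The difference lies in the ring on C1, a reacting atom. Three members, the 4-bromophenyl, 4-chlorophenyl and 4-fluorophenyl members, carry one halogen para to the ring carbon bonded to C1. The 4-nitrophenyl member, `C[C:3]#[C:1]c1ccc([N+](=O)[O-])cc1`, has a nitro group at that same para place. The pentafluorophenyl member, `C[C:3]#[C:1]c1c(F)c(F)c(F)c(F)c1F`, stands apart as drawn: fluorine occupies all five free ring carbons, and two of those fluorines sit next to the ring carbon bonded to C1.

How should the barriers sort themselves? From the structures the forecaster reasoned that the filled orbital of the ylide would interact with the empty orbital of the alkyne. It reasoned that an electron-poor aryl ring on C1 would lower that empty orbital and with it the barrier. The 4-nitrophenyl member should have the lowest barrier, since its nitro group should be the strongest acceptor. The forecaster expected that the pentafluorophenyl ring would be a strong acceptor too and would come second. The forecaster thought that bromine would stabilise developing charge slightly better than chlorine, which would put the 4-bromophenyl member ahead of the 4-chlorophenyl member. The 4-fluorophenyl member was expected to have the highest barrier, since fluorine should give back almost as much as it withdraws.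

How high are the barriers? Energies are given in electronic energy at ωB97M-V/def2-TZVP//B3LYP-D3(BJ)/def2-SVP in the gas phase, unless something else is named, and a barrier is counted from the complex of the two partners. As for the five members, the blind forecast that the barriers would rise in the order the 4-nitrophenyl member, the pentafluorophenyl member, the 4-bromophenyl member, the 4-chlorophenyl member and the 4-fluorophenyl member holds as far as the calculation tells them apart: in rising order of the barrier in electronic energy above the complex of the two partners at ωB97M-V/def2-TZVP//B3LYP-D3(BJ)/def2-SVP in the gas phase: the 4-nitrophenyl member, 12.3 kcal/mol, and the pentafluorophenyl member, 12.6 kcal/mol, about the same; the 4-bromophenyl member, 13.8 kcal/mol, and the 4-chlorophenyl member, 13.9 kcal/mol, and the 4-fluorophenyl member, 14.3 kcal/mol, about the same. The series spans a range of 2.0 kcal/mol between the lowest and the highest value of the barrier in electronic energy above the complex of the two partners at ωB97M-V/def2-TZVP//B3LYP-D3(BJ)/def2-SVP in the gas phase in the series.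

Does the reaction energy differ along the same members? The path of the 4-nitrophenyl member has a reaction energy for the 4-nitrophenyl member of -90.3 kcal/mol in electronic energy between the minima at the two ends of the path at ωB97M-V/def2-TZVP//B3LYP-D3(BJ)/def2-SVP in the gas phase. Beside it stands a reaction energy for the pentafluorophenyl member of -91.3 kcal/mol in electronic energy between the minima at the two ends of the path at ωB97M-V/def2-TZVP//B3LYP-D3(BJ)/def2-SVP in the gas phase. For the bromine-bearing ring the calculation gives a reaction energy for the 4-bromophenyl member of -90.1 kcal/mol in electronic energy between the minima at the two ends of the path at ωB97M-V/def2-TZVP//B3LYP-D3(BJ)/def2-SVP in the gas phase. The chlorine case comes to a reaction energy for the 4-chlorophenyl member of -90.1 kcal/mol in electronic energy between the minima at the two ends of the path at ωB97M-V/def2-TZVP//B3LYP-D3(BJ)/def2-SVP in the gas phase. Last stands a reaction energy for the 4-fluorophenyl member of -90.2 kcal/mol in electronic energy between the minima at the two ends of the path at ωB97M-V/def2-TZVP//B3LYP-D3(BJ)/def2-SVP in the gas phase.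

Where on the path does the saddle point lie? By bond order is meant the Wiberg bond order in the IAO basis, by charge the IAO charge, at B3LYP-D3(BJ)/def2-SVP. The transition state is early in all five members. In numbers, the two forming bonds have made 18% of their change in bond order on average at the transition state of the 4-nitrophenyl member, and the two forming bonds have made 18% of their change in bond order on average at the transition state of the pentafluorophenyl member. The halogen series can be sampled at its fluorine member, where the two forming bonds have made 18% of their change in bond order on average at the transition state of the 4-fluorophenyl member.

What does the geometry of the saddle point add? Take the distance between the methylene end and the methyl-bearing alkyne carbon. In rising order of the length of C8-C3 at the transition state: the 4-nitrophenyl member, 2.40 Å; the 4-bromophenyl member, 2.46 Å, and the 4-chlorophenyl member, 2.46 Å, and the pentafluorophenyl member, 2.46 Å, and the 4-fluorophenyl member, 2.48 Å, about the same.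

How evenly do the two forming bonds change? In rising order of the synchronicity at the transition state: the 4-nitrophenyl member, 0.70; the 4-bromophenyl member, 0.83, and the 4-chlorophenyl member, 0.83, and the pentafluorophenyl member, 0.83, and the 4-fluorophenyl member, 0.86, about the same.

Which charges sit on the alkyne carbons and on the carbon that meets them? Start with the former nitrile carbon. The optimised saddle points carry 0.10 e on C5 at the transition state of the 4-nitrophenyl member, 0.07 e on C5 at the transition state of the pentafluorophenyl member and 0.08 e on C5 at the transition state of the 4-bromophenyl member. The remaining two members have 0.08 e on C5 at the transition state of the 4-chlorophenyl member and 0.08 e on C5 at the transition state of the 4-fluorophenyl member. Next comes the methyl-bearing alkyne carbon, with -0.04 e on C3 at the transition state of the 4-nitrophenyl member, -0.03 e on C3 at the transition state of the pentafluorophenyl member and -0.05 e on C3 at the transition state of the 4-bromophenyl member. The chlorine and fluorine members close the list with -0.06 e on C3 at the transition state of the 4-chlorophenyl member and -0.06 e on C3 at the transition state of the 4-fluorophenyl member.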